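Look at today's step with me, and read it from left to right: `c1n([C@@H]2C[C@@H:6](CO)[C@H]2CO)c2nc(nc(c2n1)N)OC.[N:4]1(C(=O)c2c(C1=O)cccc2)[O:1]>>[C@H]1(n2cnc3c(nc(nc32)OC)N)[C@H](CO)[C:6](C1)CO.O=C1c2ccccc2C(=O)[N:4]1[OH:1]`. What comes to mind first? The forecaster pictured O1 as an oxygen radical that pulls H6 from the tertiary ring carbon C6. The forecaster had the structures, the changing bonds, the method and the questions, and no number. The reaction is a hydrogen atom transfer to the phthalimide N-oxyl radical.

What should you make of the two bonds? The forecaster reasoned that the new oxygen-hydrogen bond would be fairly weak, because the adjacent nitrogen and the imide framework should stabilise the oxyl radical. It reasoned that C6-H6 would be stronger than a typical tertiary bond. It expected the ring to resist the flattening that C6 would need as a radical. It also expected more s character in the ring carbon orbitals toward hydrogen.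

Could the neighbours of C6 help? The forecaster judged that the hydroxymethyl group would give only weak help. It judged that the purine-like base would be too remote to delocalise the radical. The forecaster concluded that the step would be uphill.

And the barrier? The forecaster expected only modest polar help at the saddle point. It thought that some binding between the partners might be lost in reaching the geometry for transfer, and that this would raise the apparent barrier. It reasoned that an uphill step would have a somewhat late transition state. H6 should then stand closer to O1 than to C6.

Now to the calculation. The scale is gas-phase electronic energy, from the partners' complex. Both energies and geometries were obtained with OrbMol v2 (a neural network potential). The potential approximates ωB97M-V with def2-TZVPD. A small network taught on like steps at the potential's target DFT level adjusted the electronic energies and left the geometries unchanged.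

What does the step cost overall? The two sides are separated by a reaction energy of 14.9 kcal/mol from start to end of the path, with the products together as one complex. How high is the climb? The step comes with an activation barrier of 24.3 kcal/mol. The blind guess of 20.0 kcal/mol for the barrier lies 4.3 kcal/mol under the calculated value. The start is one located arrangement of the partners, in one conformer, which need not be the lowest.

Now the lengths, beginning inside the oxyl. Across the three structures, the calculation shows N4-O1 at 1.25 Å in the path's first minimum, N4-O1 at 1.33 Å at the saddle and N4-O1 at 1.36 Å at the path's product end.

Turn to C6-H6, the bond that breaks. The optimised structures have C6-H6 measuring 1.09 Å at the reactant end and C6-H6 at 1.30 Å at the saddle. The guess of 1.33 Å for C6-H6 is 0.03 Å longer than the calculated value.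

And H6-O1, the bond that forms? The computed structures have H6-O1 at 0.97 Å at the product end and H6-O1 at 1.22 Å in the transition structure. The guess of 1.20 Å for H6-O1 is 0.02 Å shorter than the calculated value. Zero-point energy is left out of the electronic energies, and a hydrogen moves in this step. The drawing leaves out a hydrogen bond from a hydroxyl hydrogen that stays on its atom to a carbonyl oxygen (two bonds from N4), present at all three points.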